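The bonds to break in `N#C[C:7]1=[CH:6][C@H:1]2[CH:10]=[CH:4][C@:5]1(c1ccccc1)[CH2:9][CH2:11]2>>N#C[c:7]1[c:5](-c2ccccc2)[cH:4][cH:10][cH:1][cH:6]1.[CH2:11]=[CH2:9]` are C5-C9 and C1-C11. C11-C9 rises to a double bond in `C=C`, and the ring through C1, C6, C7, C5, C4 and C10 ends as a benzene ring in `N#Cc1ccccc1-c1ccccc1`.

Let us look at what sits on those atoms. C1 and C5 are the two bridgeheads of the frame, joined by three bridges: C6 and C7, C10 and C4, C11 and C9. C5 carries the phenyl group, C7 next to it carries the cyano group, and C1 carries a hydrogen. We make one change: we swap the phenyl group on C5 for chlorine. That gives the chloro member, `N#C[C:7]1=[CH:6][C@@H:1]2[CH:10]=[CH:4][C@@:5]1(Cl)[CH2:9][CH2:11]2`, which comes apart into `N#C[c:7]1[cH:6][cH:1][cH:10][cH:4][c:5]1Cl` and the same ethylene. The new group stands directly on an atom of a breaking bond, C5-C9, and C1-C11 lies at the opposite bridgehead.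

What does the swap do to the barrier? Does C5-C9 respond at the transition state, and does C1-C11 respond too? Where does each reaction end?

We need one convention on the board: unless something else is named, an energy here is an electronic energy at ωB97M-V/def2-TZVP on geometries from B3LYP-D3(BJ)/def2-SVP in the gas phase and a barrier is counted from the reactant at its lowest located minimum. For the swap itself, going from the phenyl member to the chloro member raises the barrier in electronic energy above the reactant at its lowest located minimum at ωB97M-V/def2-TZVP//B3LYP-D3(BJ)/def2-SVP in the gas phase by 1.6 kcal/mol, from 34.6 kcal/mol to 36.2 kcal/mol.

Now we draw the two saddle points side by side, and we start at the bridgehead with the new group. For this bond, C5-C9 at the transition state of the chloro member, 2.09 Å, is shorter than that bond at the transition state of the phenyl member, 2.14 Å. We cross to the opposite bridgehead, where C1-C11 at the transition state of the phenyl member, 2.04 Å, is shorter than that bond at the transition state of the chloro member, 2.11 Å. Next we set the two breaking bonds against each other within each member. C5-C9 at the transition state of the phenyl member, 2.14 Å, is longer than C1-C11, 2.04 Å. Turning to the chloro member, C5-C9 at the transition state of the chloro member, 2.09 Å, and C1-C11, 2.11 Å, are about the same.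

How far has each bond come? Bond orders are Wiberg bond orders in the IAO basis, at B3LYP-D3(BJ)/def2-SVP. At the transition state of the phenyl member, C5-C9 and C1-C11 are about equally far along, and C1-C11 and C5-C9 are about equally far along at the transition state of the chloro member. Side by side, the two members are about the same in the mean share of their change in bond order that the two breaking bonds have made and the synchronicity, all at the transition state, and the transition state is central in both members.

Where does each step end? The reaction energy in electronic energy between the separate, relaxed molecules of the two sides at ωB97M-V/def2-TZVP//B3LYP-D3(BJ)/def2-SVP in the gas phase for the phenyl member, 0.5 kcal/mol, is lower than that for the chloro member, 3.5 kcal/mol. We read the barriers once more at the level of the geometries, where the barrier in electronic energy above the reactant at its lowest located minimum at B3LYP-D3(BJ)/def2-SVP in the gas phase for the chloro member, 29.3 kcal/mol, is higher than that for the phenyl member, 27.7 kcal/mol.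

And the C1-C11 distance at the transition state: does it go along with the barrier in this pair?

In this pair the lower barrier in electronic energy above the reactant at its lowest located minimum at ωB97M-V/def2-TZVP//B3LYP-D3(BJ)/def2-SVP in the gas phase goes with the shorter C1-C11 distance at the transition state.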